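`COC(=O)[N:1]=[N+:9]=[N-:8].C[CH:4]=[CH2:3]>>COC(=O)[N:1]1[N:9]=[N:8][C@H:4](C)[CH2:3]1`

`COC(=O)[N:1]=[N+:9]=[N-:8].C=CC[CH:4]=[CH2:3]>>C=CC[C@@H:4]1[N:8]=[N:9][N:1](C(=O)OC)[CH2:3]1`

The two reactions drawn here belong to one class: read from left to right, each is a 1,3-dipolar cycloaddition of an azide to an alkene.

The same azide goes into the methyl member and the allyl member: a chain of three nitrogens, N1, N9 and N8, with a methyl ester group on N1 and N8 at the free end. The part of the alkene that meets it is also the same in both: a terminal methylene carbon, C3, double-bonded to C4. In both reactions two new bonds form in the same step, N1-C3 and N8-C4. No bond breaks outright: C3-C4 drops to a single bond, and N1-N9 drops to a single bond. The one group that changes is the group on C4, an atom that gains a bond. In the methyl member that group is a methyl, and the alkene is propene. In the allyl member it is an allyl group, and the alkene is a five-carbon diene. The second double bond of that diene lies one methylene carbon away from C4 and stays as drawn in the product. Each product is a five-membered ring of N1, N9, N8, C4 and C3, with a double bond between N9 and N8, the ester group on N1 and the methyl or allyl group on C4.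

The zero of both barriers is the separated molecules; every barrier below is an electronic energy at B3LYP-D3(BJ)/def2-SVP; no structure is optimised anew in the solvent model: the geometries are the gas-phase ones; which barrier is the lower is said only for gaps over 1.0 kcal/mol.

The barriers in the gas phase are 13.9 kcal/mol for the methyl member and 12.4 kcal/mol for the allyl member; the allyl member's is the lower by 1.5 kcal/mol.

In a conductor-like polarizable continuum model of toluene, the methyl member has a barrier of 14.3 kcal/mol and the allyl member one of 12.9 kcal/mol; the allyl member's is the lower by 1.4 kcal/mol.

The methyl member's barrier moves by +0.4 kcal/mol from the gas phase to the conductor-like model of toluene, the allyl member's by +0.5 kcal/mol; taken as the allyl member's barrier less the methyl member's, the gap is -1.5 kcal/mol in the gas phase and -1.4 kcal/mol in the conductor-like model of toluene, a move of 0.1 kcal/mol.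

Taking the counted pairs of the class together, 490 pairs of 505 reactions, a gap moves by 0.3 kcal/mol in the median where a barrier moves by 0.8 kcal/mol (sizes alone), and by 0.6 kcal/mol or less in eight pairs of ten; 278 of the pairs have a gap that is called in the gas phase: in the conductor-like model of toluene the order is kept in 253 of these, turned round in none and too close to call in 25; this pair is among those counted.

Where a further pair of the class comes in, the gap in the gas phase carries over to the conductor-like model of toluene as it is, within 0.6 kcal/mol in eight cases of ten; the barriers themselves move at least twice as far: 0.8 kcal/mol in the median against 0.3 kcal/mol; what is counted is how the change of medium carries through a pair, not the error of the continuum model.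

For this pair the gap's move is 0.1 kcal/mol: within the 0.6 kcal/mol of eight in ten; the order of the two holds, with the allyl member the lower in the gas phase as in the conductor-like model of toluene.

How often such an estimate holds was counted on some computed cases of the class; for further cases it may hold less often.

Outside that comparison, on the same geometries, the more reliable ωB97M-V/def2-TZVP gives gas-phase barriers of 21.1 kcal/mol for the methyl member and 19.9 kcal/mol for the allyl member.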